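Let us put the step on the board: `FC(F)[CH2:4][OH:7].Brc1ccc([N:1]=[CH2:9])cc1>>FC(F)[CH:4]=[O:7].Brc1ccc([NH:1][CH3:9])cc1`. The forecaster pictured a cyclic motion here with both hydrogens in flight at once. H4 should travel from C4 to C9 as a hydride-like atom, and H7 should travel from O7 to N1 as a proton. The step drawn here, read from left to right, is an uncatalysed transfer of two hydrogens from an alcohol to an imine. Partner A is `[OH:7][CH2:4]C(F)F`, which bears O7, C4, H4 and H7, and partner B is `[CH2:9]=[N:1]c1ccc(Br)cc1`, which bears N1 and C9. Reading the drawing, H4-C9 and H7-N1 form, H4-C4 and O7-H7 break, C4-O7 rises to a double bond and C9-N1 drops to a single bond. Partner A carries a difluoromethyl group on C4, and partner B carries a bromophenyl group on N1.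

The forecaster reasoned that the difluoromethyl group would pull electron density from C4 and make H4 a poorer hydride donor. It also expected the aldehyde to be less stable, so that the hydride half would be costly. The bromophenyl group should leave the imine a reasonable hydride acceptor at C9, but it should also reduce the basicity of the nitrogen. The forecaster judged that this transfer would be costly in itself because two strong bonds would break in a bent array. From these costs the forecaster inferred a barrier. The forecaster expected the proton transfer to be more advanced than the hydride transfer since oxygen-to-nitrogen proton motion should be shallower in energy. It expected H4-C4 to be stretched at the transition state and H7-N1 to be fairly short already. The forecaster concluded that the reaction would be close to thermoneutral and that the transition state would be central.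

Now to the calculation. Unless the sentence names something else, read every energy as electronic energy at ωB97M-V/def2-TZVP on geometries from B3LYP-D3(BJ)/def2-SVP in the gas phase and every barrier as measured from the separated molecules. We go to the saddle point and find a single imaginary frequency of 941i cm-1. The path runs in one stage. The two ends of the drawing come with a -3.2 kcal/mol reaction energy in electronic energy between the separate, relaxed molecules of the two sides at ωB97M-V/def2-TZVP//B3LYP-D3(BJ)/def2-SVP in the gas phase. Let us look at the frontier orbitals of the two partners. The gap from the HOMO of partner A to the LUMO of partner B at B3LYP-D3(BJ)/def2-SVP, 6.4 eV, is smaller than the gap from the HOMO of partner B to the LUMO of partner A at B3LYP-D3(BJ)/def2-SVP, 7.8 eV. What does it take to bend each partner into its saddle geometry, and what comes back from their contact? The 68.0 kcal/mol of electronic energy to distort partner A, the 6.8 kcal/mol of electronic energy to distort partner B and the electronic interaction energy of -58.8 kcal/mol between them add up to the barrier of 16.0 kcal/mol in electronic energy above the separated molecules at B3LYP-D3(BJ)/def2-SVP in the gas phase.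

Now the height of the climb. With the saddle point and the minima on both sides kept as optimised at B3LYP-D3(BJ)/def2-SVP, the barrier in electronic energy above the separated molecules in the gas phase comes to 16.0 kcal/mol at B3LYP-D3(BJ)/def2-SVP, 18.5 kcal/mol at B3LYP-D3(BJ)/6-31G(d), 28.8 kcal/mol at M06-2X/def2-TZVP, 20.7 kcal/mol at PBE0-D3(BJ)/def2-TZVP and 28.3 kcal/mol at ωB97M-V/def2-TZVP. The blind forecast of 36.0 kcal/mol for the barrier in electronic energy above the separated molecules at ωB97M-V/def2-TZVP//B3LYP-D3(BJ)/def2-SVP in the gas phase proved 7.7 kcal/mol too high.

We turn to the lengths, beginning with the bond that H7 makes to nitrogen. The calculation has H7-N1 at 1.01 Å at the product end of the path and H7-N1 at 1.12 Å at the transition state. The forecast of 1.25 Å for H7-N1 proved 0.13 Å too long. On the carbon that gives up H4, the optimised structures have H4-C4 at 1.11 Å at the reactant end of the path and H4-C4 at 1.26 Å at the transition state. The forecast of 1.40 Å for H4-C4 proved 0.14 Å too long. The two remaining bonds stand at H4-C9 at 1.53 Å and O7-H7 at 1.41 Å.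

By bond order is meant the Wiberg bond order in the IAO basis, by charge the IAO charge, at B3LYP-D3(BJ)/def2-SVP. With that on the board, we ask how far each bond has come. The bond order of H4-C9 at the transition state, 0.32, is smaller than that of H7-N1, 0.63, and the bond order of H4-C4 at the transition state, 0.59, is larger than that of O7-H7, 0.26. H7-N1 stands at 67% of its change in bond order at the transition state, and H4-C9 stands at 34% of its change in bond order. O7-H7 stands at 68% of its change in bond order, and H4-C4 stands at 36% of its change in bond order. Now the motion in the imaginary mode. Of the stretching of the four forming and breaking bonds in the imaginary mode, O7-H7 makes up 36%, and of the stretching of the four forming and breaking bonds in the imaginary mode, H4-C9 makes up 30%. For the sequence of the two breaking bonds, along the path O7-H7 changes before H4-C4. On average the four forming and breaking bonds stand at 52% of their change in bond order at the transition state. The blind forecast that the transition state would be central holds: the transition state is central.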